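`Fc1c(F)c(F)c([N:4]=[N+:5]=[N-:8])c(F)c1F.C[C:2](C=O)=[CH2:7]`

I start with what is drawn. N4 carries the pentafluorophenyl ring, and N8 is the bare terminal nitrogen of the azide. C2 carries a methyl group and an aldehyde group. C7 is a methylene end. I write the step down: `Fc1c(F)c(F)c([N:4]=[N+:5]=[N-:8])c(F)c1F.C[C:2](C=O)=[CH2:7]>>C[C@@:2]1(C=O)[N:4](c2c(F)c(F)c(F)c(F)c2F)[N:5]=[N:8][CH2:7]1`. N4-C2 forms and N8-C7 forms, which closes a five-membered ring. As drawn, from left to right, this step is a 1,3-dipolar cycloaddition of an azide to an alkene.

Now I need a height for this step. Before any number, I take the forecaster's reasoning. The forecaster judged both partners to be electron-poor. It reasoned that the aldehyde would pull density from the alkene. It reasoned that the fluorinated ring would lower the azide's frontier orbitals. The forecaster expected the s-trans aldehyde to pay no conformational penalty and to add no stabilisation. It concluded that a limited orbital match would give a barrier above that of an alkene with donor groups, and that it would stay below that of an unactivated alkene. The forecaster reasoned that two new single bonds would outweigh a lost carbon-carbon pi bond and part of the azide's pi system. It expected the aldehyde's lost conjugation and compression at the quaternary centre C2 to take some of that back.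

I commit to one scale now. What follows is electronic energy at ωB97M-V/def2-TZVP on geometries from B3LYP-D3(BJ)/def2-SVP in the gas phase, with each barrier counted from the separated molecules, wherever nothing else is named. The climb to the saddle point comes to a 16.7 kcal/mol barrier at ωB97M-V/def2-TZVP//B3LYP-D3(BJ)/def2-SVP in the gas phase, in electronic energy, above the separated molecules. The blind forecast of 18.0 kcal/mol for the barrier in electronic energy above the separated molecules at ωB97M-V/def2-TZVP//B3LYP-D3(BJ)/def2-SVP in the gas phase came out 1.3 kcal/mol too high, which counts as a hit.

Next I question the zero. So far I have counted from the separated molecules. The two partners also form a complex, and that complex is a minimum of its own. From there I count a 24.0 kcal/mol barrier at ωB97M-V/def2-TZVP//B3LYP-D3(BJ)/def2-SVP in the gas phase, in electronic energy, above the complex of the two partners.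

Now I hold the structures fixed and turn to the method. With the saddle point and the minima on both sides kept as optimised at B3LYP-D3(BJ)/def2-SVP, the barrier in electronic energy above the separated molecules in the gas phase comes to 9.8 kcal/mol at B3LYP-D3(BJ)/def2-SVP, 14.5 kcal/mol at B3LYP-D3(BJ)/def2-TZVP, 19.7 kcal/mol at M06-2X/def2-TZVP, 9.8 kcal/mol at PBE0-D3(BJ)/def2-SVP and 16.7 kcal/mol at ωB97M-V/def2-TZVP. I take the shifts one at a time. First the functional stays and the basis changes: set against B3LYP-D3(BJ)/def2-SVP, B3LYP-D3(BJ)/def2-TZVP//B3LYP-D3(BJ)/def2-SVP raises the barrier, counted from the separated molecules, by 4.7 kcal/mol; both barriers are in electronic energy in the gas phase. Next both change: set against B3LYP-D3(BJ)/def2-SVP, M06-2X/def2-TZVP//B3LYP-D3(BJ)/def2-SVP raises the barrier, counted from the separated molecules, by 9.9 kcal/mol; both barriers are in electronic energy in the gas phase. The last one keeps the basis: set against B3LYP-D3(BJ)/def2-SVP, PBE0-D3(BJ)/def2-SVP//B3LYP-D3(BJ)/def2-SVP moves the barrier, counted from the separated molecules, by 0.0 kcal/mol: the two values count as about the same; both barriers are in electronic energy in the gas phase.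

Where does the step lead? The path ends with a reaction energy of -18.0 kcal/mol at ωB97M-V/def2-TZVP//B3LYP-D3(BJ)/def2-SVP in the gas phase, in electronic energy, between the minima at the two ends of the path. The same path has a reaction energy of -11.3 kcal/mol at B3LYP-D3(BJ)/def2-SVP in the gas phase, in electronic energy, between the minima at the two ends of the path. The step also has a reaction energy of -27.9 kcal/mol at ωB97M-V/def2-TZVP//B3LYP-D3(BJ)/def2-SVP in the gas phase, in electronic energy, between the separate, relaxed molecules of the two sides. The blind forecast of -26.0 kcal/mol for the reaction energy in electronic energy between the separate, relaxed molecules of the two sides at ωB97M-V/def2-TZVP//B3LYP-D3(BJ)/def2-SVP in the gas phase came out 1.9 kcal/mol too high, which counts as a hit.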